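Start with what is drawn: `C[C:7](=O)[O:9]/[C:2](C)=[CH:4]\[C:1](C1CCC1)=[O:3]>>C[C:7](=O)[O:3]/[C:1](C1CCC1)=[CH:4]\[C:2](C)=[O:9]`. On the left, O9 carries the acetyl group, whose carbonyl carbon is C7. O9 sits on C2, and C2 also bears a methyl group. C2 is double-bonded to C4, which carries one hydrogen. C4 is joined to C1, a ketone carbon that bears the cyclobutyl ring and the carbonyl oxygen O3. On the right, the acetyl group sits on O3.

What has to change? O3-C7 forms and O9-C7 breaks. C1-C4 and C2-O9 each rise to a double bond, while O3-C1 and C4-C2 each drop to a single bond.

The step drawn here, read from left to right, is a 1,5-shift of an acyl group between the two oxygens of an enol ester of a 1,3-dicarbonyl compound.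

How high is the barrier of this step? And when somebody quotes "the barrier", which number do they mean? How far does that number move with the kind of energy, and how far with the level of theory?

You need a reference point: unless something else is named, an energy here is an electronic energy at ωB97M-V/def2-TZVP on geometries from B3LYP-D3(BJ)/def2-SVP in the gas phase, and a barrier is counted from the reactant at its lowest located minimum. For this saddle point, the calculation gives a barrier of 13.9 kcal/mol in electronic energy above the reactant at its lowest located minimum at ωB97M-V/def2-TZVP//B3LYP-D3(BJ)/def2-SVP in the gas phase.

Now walk through the kinds of energy. What comes next? Zero-point energy is the vibrational energy that a molecule keeps even in its lowest vibrational state. With that term included, you have a barrier of 13.5 kcal/mol in electronic energy with zero-point energy above the reactant at its lowest located minimum at ωB97M-V/def2-TZVP//B3LYP-D3(BJ)/def2-SVP in the gas phase. Going from electronic energy to electronic energy with zero-point energy at B3LYP-D3(BJ)/def2-SVP in the gas phase moves the barrier, counted from the reactant at its lowest located minimum, by 0.4 kcal/mol, which counts as about the same.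

And enthalpy? Here you read a barrier of 13.0 kcal/mol in enthalpy above the reactant at its lowest located minimum at ωB97M-V/def2-TZVP//B3LYP-D3(BJ)/def2-SVP in the gas phase. Going from electronic energy to enthalpy at B3LYP-D3(BJ)/def2-SVP in the gas phase moves the barrier, counted from the reactant at its lowest located minimum, by 0.9 kcal/mol, which counts as about the same.

Free energy is the next stop, with a barrier of 14.8 kcal/mol in free energy (harmonic, 1 atm) above the reactant at its lowest located minimum at ωB97M-V/def2-TZVP//B3LYP-D3(BJ)/def2-SVP in the gas phase. Going from electronic energy to free energy (harmonic, 1 atm) at B3LYP-D3(BJ)/def2-SVP in the gas phase moves the barrier, counted from the reactant at its lowest located minimum, by 0.9 kcal/mol, which counts as about the same.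

Treat the low modes after Grimme and you arrive at a barrier of 14.3 kcal/mol in free energy (low modes after Grimme, 1 atm) above the reactant at its lowest located minimum at ωB97M-V/def2-TZVP//B3LYP-D3(BJ)/def2-SVP in the gas phase. Going from electronic energy to free energy (low modes after Grimme, 1 atm) at B3LYP-D3(BJ)/def2-SVP in the gas phase moves the barrier, counted from the reactant at its lowest located minimum, by 0.4 kcal/mol, which counts as about the same.

What about the standard state? For the harmonic treatment, you find a barrier of 14.8 kcal/mol in free energy (harmonic, 1 M) above the reactant at its lowest located minimum at ωB97M-V/def2-TZVP//B3LYP-D3(BJ)/def2-SVP in the gas phase. With the Grimme treatment, the calculation has a barrier of 14.3 kcal/mol in free energy (low modes after Grimme, 1 M) above the reactant at its lowest located minimum at ωB97M-V/def2-TZVP//B3LYP-D3(BJ)/def2-SVP in the gas phase.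

Now return to electronic energy, hold the structures still, and change only the method. Keeping the structures of the saddle point and of the minima on both sides as B3LYP-D3(BJ)/def2-SVP gave them, the barrier in electronic energy above the reactant at its lowest located minimum in the gas phase is 12.1 kcal/mol at B3LYP-D3(BJ)/def2-SVP, 11.2 kcal/mol at B3LYP/6-31G(d), 15.7 kcal/mol at M06-2X/6-31G(d), 11.9 kcal/mol at PBE0-D3(BJ)/def2-SVP and 13.9 kcal/mol at ωB97M-V/def2-TZVP.

Take the methods one at a time against the level of the geometries. Going from B3LYP-D3(BJ)/def2-SVP to B3LYP/6-31G(d)//B3LYP-D3(BJ)/def2-SVP, in electronic energy in the gas phase, moves the barrier, counted from the reactant at its lowest located minimum, by 0.8 kcal/mol, which counts as about the same. Here is the next one: going from B3LYP-D3(BJ)/def2-SVP to PBE0-D3(BJ)/def2-SVP//B3LYP-D3(BJ)/def2-SVP, in electronic energy in the gas phase, moves the barrier, counted from the reactant at its lowest located minimum, by 0.2 kcal/mol, which counts as about the same. The remaining comparison is this: going from B3LYP-D3(BJ)/def2-SVP to M06-2X/6-31G(d)//B3LYP-D3(BJ)/def2-SVP, in electronic energy in the gas phase, raises the barrier, counted from the reactant at its lowest located minimum, by 3.6 kcal/mol.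

Where does the step lead? The step shows a -0.1 kcal/mol reaction energy in electronic energy between the minima at the two ends of the path at B3LYP-D3(BJ)/def2-SVP in the gas phase. It also shows a -0.2 kcal/mol reaction energy in electronic energy between the minima at the two ends of the path at ωB97M-V/def2-TZVP//B3LYP-D3(BJ)/def2-SVP in the gas phase.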